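`C[Se:9]C1CCCC1.FC(F)(F)[C:1](=[O:7])[O:5][OH:2]`

Notes for later, selenide plus peracid. Se9 carries a methyl group and a cyclopentyl ring; that ring has five carbons, and none of its bonds is drawn as changing. In the other partner, O2 holds H2 and is bonded to O5, and O5 sits on C1. C1 is the carbonyl carbon, with O7 double-bonded to it and a trifluoromethyl group attached.

The step as drawn: `C[Se:9]C1CCCC1.FC(F)(F)[C:1](=[O:7])[O:5][OH:2]>>C[Se@:9](C1CCCC1)=[O:2].FC(F)(F)[C:1]([OH:7])=[O:5]`. The step drawn here, read from left to right, is an oxidation of a selenide to the selenoxide by a peracid.

Now compare the two sides. Se9-O2 forms and O2-O5 breaks, so O2 passes from the peracid to selenium and stands there as a doubly bonded oxygen, next to the methyl group and the ring. O2-H2 breaks and H2-O7 forms, so H2 ends up on O7. That makes two bonds that form and two that break. At C1 the drawing also swaps the carbonyl: C1-O7 drops to a single bond and O5-C1 rises to a double bond. Open for now: where the transition state lies, how high it is, and in what order these bonds change.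

Conventions for what comes next: the level is B3LYP-D3(BJ)/def2-SVP in the gas phase, the energies are given in electronic energy and a barrier is counted from the complex of the two partners, unless something else is named. The bond orders are of Wiberg's kind, in the IAO basis.

The path has a single stage. Keep an eye on O2, the atom shared by Se9-O2, O2-H2 and O2-O5. At 2% of the stretch of the path in which the bonds change, the electronic energy at B3LYP-D3(BJ)/def2-SVP in the gas phase is 5.9 kcal/mol above the complex of the two partners, with Se9-O2 at 2.63 Å (bond order 0.17), H2-O7 at 1.92 Å (0.06), O2-H2 at 0.99 Å (0.78), O2-O5 at 1.55 Å (0.80).

Where does the transition state lie? The transition state is reached at 10% of the stretch of the path in which the bonds change. How high is it? The path has a barrier that comes to 6.2 kcal/mol in electronic energy above the complex of the two partners at B3LYP-D3(BJ)/def2-SVP in the gas phase. Beside it stands a barrier that comes to 10.3 kcal/mol in electronic energy above the complex of the two partners at ωB97M-V/def2-TZVP//B3LYP-D3(BJ)/def2-SVP in the gas phase. How far have the four forming and breaking bonds come by then? Early or late is judged here by the bond orders: on average the four forming and breaking bonds have come 11% of their way at the transition state (early under 40%, late over 60%), which makes it early; the place on the way, in per cent of the stretch, is a second measure.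

Do the bonds change together or one after the other? Along the path O2-H2 lags behind O2-O5, and along the path H2-O7 and O2-H2 change together. Where do O2-O5 and O2-H2 reach the midpoint of their change? O2-O5 has made half of its change by 26% of the stretch of the path in which the bonds change, and O2-H2 has made half of its change by 94% of that stretch.

Now look at H2 and the two bonds it has a share in, O2-H2 and H2-O7. At 98% of the stretch of the path in which the bonds change, the electronic energy at B3LYP-D3(BJ)/def2-SVP in the gas phase is 20.8 kcal/mol below the complex of the two partners, with Se9-O2 at 1.74 Å (bond order 1.03), H2-O7 at 1.26 Å (0.47), O2-H2 at 1.31 Å (0.39), O2-O5 at 2.47 Å (0.02). The point at 98% of that stretch is not the path's end: its energy stands 25.0 kcal/mol above the minimum at the product end of the path. The step has a reaction energy of -45.8 kcal/mol in electronic energy between the minima at the two ends of the path at B3LYP-D3(BJ)/def2-SVP in the gas phase.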